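`CO[C:9](=[CH2:3])/[CH:5]=[CH:7]/C.C[C:4]#[C:2]C#N`

We have two new carbon-carbon bonds to make and no bond to break outright, and the carbons that have to meet are C3 and C7 of `CO[C:9](=[CH2:3])/[CH:5]=[CH:7]/C` on one side and C2 and C4 of `C[C:4]#[C:2]C#N` on the other. Let us read the labels off the board before we pair anything. C3 is the methylene end of the chain and C7 is the other end, the carbon with the methyl group; C9 carries the methoxy group and C5 stands between C9 and C7. In the second molecule, C2 carries the cyano group and C4 carries the methyl group.

Two pairings exist, and each closes a ring of six atoms. In one, which we call path 2, C3-C2 forms and C7-C4 forms: `CO[C:9](=[CH2:3])/[CH:5]=[CH:7]/C.C[C:4]#[C:2]C#N>>CO[C:9]1=[CH:5][C@@H:7](C)[C:4](C)=[C:2](C#N)[CH2:3]1`. In the other, path 1, C3-C4 forms and C7-C2 forms: `CO[C:9](=[CH2:3])/[CH:5]=[CH:7]/C.C[C:4]#[C:2]C#N>>CO[C:9]1=[CH:5][C@@H:7](C)[C:2](C#N)=[C:4](C)[CH2:3]1`. In both paths, C9-C5 rises to a double bond, C3-C9 drops to a single bond, C5-C7 drops to a single bond, and C2-C4 drops to a double bond. Path 2 ends in `CO[C:9]1=[CH:5][C@@H:7](C)[C:4](C)=[C:2](C#N)[CH2:3]1`, with the cyano group on the ring carbon next to C3. Path 1 ends in `CO[C:9]1=[CH:5][C@@H:7](C)[C:2](C#N)=[C:4](C)[CH2:3]1`, with the cyano group on the ring carbon next to C7.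

The fork comes down to which end of the chain meets which end of the triple bond. Three things are open for us. How high is the barrier on each path, counted from the same starting point? When each saddle point is reached, how far has each new bond come? And do the two new bonds of a path keep pace with one another, or does one run on while the other waits?

We fix the measure for the second question at once. By bond order is meant the Wiberg bond order in the IAO basis, at B3LYP-D3(BJ)/def2-SVP. Let us stand at the transition state of path 2 and look at its two new bonds. C3-C2 has made 30% of its change in bond order at the transition state of path 2, and C7-C4 has made 29% of its change in bond order. Now we move across the board to the other pairing. C3-C4 has made 47% of its change in bond order at the transition state of path 1, and C7-C2 has made 14% of its change in bond order.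

Those are the bonds; now the heights. Unless the sentence names something else, read every energy as electronic energy at ωB97M-V/def2-TZVP on geometries from B3LYP-D3(BJ)/def2-SVP in the gas phase and every barrier as measured from the separated molecules. With that convention on the board, going from path 2 to path 1 lowers the barrier in electronic energy above the separated molecules at ωB97M-V/def2-TZVP//B3LYP-D3(BJ)/def2-SVP in the gas phase by 1.9 kcal/mol, from 25.1 kcal/mol to 23.2 kcal/mol. For the fork we have drawn, path 1 is favoured over path 2, of the paths computed.

Now we set the two transition states side by side, one question at a time. How far along is each saddle point overall? The mean share of their change in bond order that the two forming bonds have made at the transition state of path 2, 30%, and that at the transition state of path 1, 30%, are about the same. As for the position along the path, the transition state is early in both paths. How are the two new bonds shared out inside each transition state? At the transition state of path 2, C3-C2 and C7-C4 are about equally far along, and at the transition state of path 1, C3-C4 is further along than C7-C2. One further quantity goes with this question: the synchronicity at the transition state of path 1, 0.45, is smaller than that at the transition state of path 2, 0.97.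

Two things remain on the board. How do the products compare with the starting molecules? The reaction energy in electronic energy between the separate, relaxed molecules of the two sides at ωB97M-V/def2-TZVP//B3LYP-D3(BJ)/def2-SVP in the gas phase on path 1, -63.6 kcal/mol, is lower than that on path 2, -62.2 kcal/mol. And what does the level used for the geometries give for the two barriers? The barrier in electronic energy above the separated molecules at B3LYP-D3(BJ)/def2-SVP in the gas phase on path 1, 14.4 kcal/mol, is lower than that on path 2, 19.6 kcal/mol.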